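A chromone ring and a tetrazole ring flank the moving bond in `c12c([o:8][c:3]([C:2](=[O:6])[NH:1][c:4]3[nH:5]nnn3)cc2=O)cc(C)cc1`, case A: C2 carries O6 and the chromone carbon C3, and N1 carries H1 and the tetrazole carbon C4. A methyl group and a benzofuran ring flank it in `c1(ccccc1)-c1c2c[c:12](oc2c(cc1)OC)[NH:11][C:13](=[O:10])C`, case B: C13 carries O10 and the methyl carbon, and N11 carries H11 and the benzofuran carbon C12. We see the same core on the board twice, a carbonyl carbon bonded to a nitrogen that bears a single hydrogen and a ring carbon. Each shows a turn about the carbon-nitrogen bond in an N-aryl amide. The neighbours are where the drawings part ways. In case A a ring sits on each end of the bond, with the ring oxygen O8 on C3, on the carbonyl end, and H5 on a tetrazole nitrogen beside C4. In case B the ring oxygen sits beside C12, on the nitrogen end, and the carbonyl end stops at a methyl group. Both energies and geometries were taken from the neural network potential OrbMol v2. We take case A first and watch the carbonyl oxygen travel. The side of O6 of case A is held by C4 in the form it leaves and by H1 in the form it reaches. In the form it leaves C2-N1 of case A is 1.36 Å, at the saddle point 1.44 Å, in the form it reaches 1.38 Å. The drawing offers two atom pairs to follow across the turn, and we track H1 with the chromone oxygen first. In the form it leaves H1···O8 of case A is 2.2 Å, at the saddle point 3.3 Å, in the form it reaches 3.7 Å. Then we track the tetrazole hydrogen with the carbonyl oxygen. H5···O6 of case A moves from 2.2 Å through 3.3 Å at the saddle point to 4.2 Å. The rings at both ends take part as well. A turn about C3-C2 of case A comes with the motion, and the group joined through N1-C4 of case A turns as well. The potential imitates ωB97M-V in def2-TZVPD. Now we turn from distances to energies. Counting starts at the starting form, in gas-phase electronic energy. Our first entry on the board is a climb of 23.5 kcal/mol to the saddle point for case A. Each barrier comes from one starting conformer only. The step of case A ends 10.5 kcal/mol above its start. Case B comes next, and we follow its carbonyl oxygen in the same way. The side of O10 of case B is held by C12 in the form it leaves and by H11 in the form it reaches. C13-N11 of case B is 1.38 Å in the form it leaves, 1.46 Å in the transition structure and 1.38 Å in the form it reaches. Beside the entry for case A we write a barrier of 16.1 kcal/mol for case B. Counted from the start, the final form of case B is 1.9 kcal/mol higher. A single saddle point was computed per molecule, and more may exist. We now set the two entries side by side. The barrier of case A is 7.4 kcal/mol higher than that of case B. Before we read anything into that gap, we look back at the drawings, with a chromone and a tetrazole in one and a methyl group and a benzofuran in the other. These are different molecules, so a gap in barrier need not come from the axis alone.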